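In `COC(=O)[C:1]1=[CH:6]CCC[C@H:5]1[N:9]=[N+:3]=[N-:2]>>COC(=O)[C:1]1=[CH:5]CCC[C@@H:6]1[N:2]=[N+:3]=[N-:9]`, the bond to make is N2-C6 and the bond to break is N9-C5. The drawn reactant is a six-membered carbocycle with the ester group on C1 and the azide group on C5, a ring neighbour of C1. The other ring neighbour of C1 is C6, and the three methylene groups of the ring complete the cycle. Across the step, C1-C6 drops to a single bond and C5-C1 rises to a double bond. The azide group changes its point of attachment: N9 is bound to C5 on the left and is the terminal nitrogen on the right, N2 is terminal on the left and bound to C6 on the right, and N3 is the central nitrogen on both sides. The ester group stays on C1 throughout.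

The step drawn here, read from left to right, is a [3,3]-sigmatropic shift of an allylic azide (Winstein rearrangement). The two sides of this step are mirror images of one molecule, which a drawing without stereo marks does not show: the step is degenerate.

The drawing leaves two questions open. How high is the saddle point that connects the two sides? And how far does that barrier differ from level to level when the structures stay as they are? The saddle point and the minima on both sides were optimised at B3LYP-D3(BJ)/def2-SVP, and each further level is a single-point calculation on those geometries. Barriers are counted from the reactant at its lowest located minimum; unless something else is named they are given in electronic energy, in the gas phase, at B3LYP-D3(BJ)/def2-SVP. At the level of the geometries, the step has a barrier in electronic energy above the reactant at its lowest located minimum at B3LYP-D3(BJ)/def2-SVP in the gas phase that comes to 25.3 kcal/mol. The balance between its two sides is a reaction energy of 0.0 kcal/mol in electronic energy between the separate, relaxed molecules of the two sides at B3LYP-D3(BJ)/def2-SVP in the gas phase.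

The next level to examine is B3LYP/6-31G(d). The step now has a barrier in electronic energy above the reactant at its lowest located minimum at B3LYP/6-31G(d)//B3LYP-D3(BJ)/def2-SVP in the gas phase that comes to 24.8 kcal/mol. The balance between its two sides is a reaction energy of 0.0 kcal/mol in electronic energy between the separate, relaxed molecules of the two sides at B3LYP/6-31G(d)//B3LYP-D3(BJ)/def2-SVP in the gas phase. Going from B3LYP-D3(BJ)/def2-SVP to B3LYP/6-31G(d)//B3LYP-D3(BJ)/def2-SVP, in electronic energy in the gas phase, moves the barrier, counted from the reactant at its lowest located minimum, by 0.5 kcal/mol, which counts as about the same.

What does a level with another functional and another basis set give for this saddle point? The level to take up here is ωB97M-V/def2-TZVP. The calculation arrives at a barrier in electronic energy above the reactant at its lowest located minimum at ωB97M-V/def2-TZVP//B3LYP-D3(BJ)/def2-SVP in the gas phase that comes to 26.8 kcal/mol. For the two sides it arrives at a reaction energy of 0.0 kcal/mol in electronic energy between the separate, relaxed molecules of the two sides at ωB97M-V/def2-TZVP//B3LYP-D3(BJ)/def2-SVP in the gas phase. Going from B3LYP-D3(BJ)/def2-SVP to ωB97M-V/def2-TZVP//B3LYP-D3(BJ)/def2-SVP, in electronic energy in the gas phase, raises the barrier, counted from the reactant at its lowest located minimum, by 1.5 kcal/mol.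

What does one further functional give with two basis sets? With the first basis set, the step has a barrier in electronic energy above the reactant at its lowest located minimum at ωB97X-D/def2-TZVP//B3LYP-D3(BJ)/def2-SVP in the gas phase that comes to 28.8 kcal/mol. The two sides are separated by a reaction energy of 0.0 kcal/mol in electronic energy between the separate, relaxed molecules of the two sides at ωB97X-D/def2-TZVP//B3LYP-D3(BJ)/def2-SVP in the gas phase. Going from B3LYP-D3(BJ)/def2-SVP to ωB97X-D/def2-TZVP//B3LYP-D3(BJ)/def2-SVP, in electronic energy in the gas phase, raises the barrier, counted from the reactant at its lowest located minimum, by 3.5 kcal/mol. The other basis set brings a barrier in electronic energy above the reactant at its lowest located minimum at ωB97X-D/6-311+G(d,p)//B3LYP-D3(BJ)/def2-SVP in the gas phase that comes to 28.6 kcal/mol. The two sides are then separated by a reaction energy of 0.0 kcal/mol in electronic energy between the separate, relaxed molecules of the two sides at ωB97X-D/6-311+G(d,p)//B3LYP-D3(BJ)/def2-SVP in the gas phase. Going from B3LYP-D3(BJ)/def2-SVP to ωB97X-D/6-311+G(d,p)//B3LYP-D3(BJ)/def2-SVP, in electronic energy in the gas phase, raises the barrier, counted from the reactant at its lowest located minimum, by 3.3 kcal/mol.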